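I start with the drawn structures. The diene is `[CH2:3]=[CH:1]/[CH:2]=[CH:6]/OC`, and its methoxy group sits on C6. C3 is the plain methylene end. The other molecule is `C/[CH:8]=[CH:5]/[N+](=O)[O-]`, with the nitro group on C5 and a methyl group on C8. Two bonds form: C3-C5 closes and C6-C8 closes. C1-C2 rises to a double bond. C3-C1, C2-C6 and C5-C8 each drop to a single bond. The product is `CO[C@@H]1C=CC[C@H]([N+](=O)[O-])[C@H]1C`, a cyclohexene. The reacting atoms make a ring of six at the transition state, and the approach is endo.

How high is the climb? The forecaster reasoned that the methoxy group pushes electrons into the diene and that the nitro group pulls them out of the alkene. It reasoned that such a matched pair should react more easily than an unsubstituted diene and alkene would. The forecaster thought the methyl group on C8 would work against this. For the reaction energy, the forecaster argued that two pi bonds are traded for two sigma bonds, so a strong release of energy was expected.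

Now I need a convention: the level is ωB97M-V/def2-TZVP//B3LYP-D3(BJ)/def2-SVP in the gas phase and the energies are given in electronic energy, unless something else is named; a barrier is counted from the separated molecules. At the saddle point I find an 18.5 kcal/mol barrier in electronic energy above the separated molecules at ωB97M-V/def2-TZVP//B3LYP-D3(BJ)/def2-SVP in the gas phase. On that height: the blind forecast of 15.0 kcal/mol for the barrier in electronic energy above the separated molecules at ωB97M-V/def2-TZVP//B3LYP-D3(BJ)/def2-SVP in the gas phase came out 3.5 kcal/mol too low. The products lie at a -43.5 kcal/mol reaction energy in electronic energy between the separate, relaxed molecules of the two sides at ωB97M-V/def2-TZVP//B3LYP-D3(BJ)/def2-SVP in the gas phase. The blind forecast of -36.0 kcal/mol for the reaction energy in electronic energy between the separate, relaxed molecules of the two sides at ωB97M-V/def2-TZVP//B3LYP-D3(BJ)/def2-SVP in the gas phase came out 7.5 kcal/mol too high.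

Next I change the kind of energy. Zero-point energy comes in: going from electronic energy to electronic energy with zero-point energy at B3LYP-D3(BJ)/def2-SVP in the gas phase raises the barrier, counted from the separated molecules, by 2.1 kcal/mol. With it I get a 20.6 kcal/mol barrier in electronic energy with zero-point energy above the separated molecules at ωB97M-V/def2-TZVP//B3LYP-D3(BJ)/def2-SVP in the gas phase. The enthalpy step leaves a 19.5 kcal/mol barrier in enthalpy above the separated molecules at ωB97M-V/def2-TZVP//B3LYP-D3(BJ)/def2-SVP in the gas phase. The free energy step yields a 34.5 kcal/mol barrier in free energy (harmonic, 1 atm) above the separated molecules at ωB97M-V/def2-TZVP//B3LYP-D3(BJ)/def2-SVP in the gas phase. The treatment of low modes after Grimme places each vibration's entropy between that of a harmonic oscillator and that of a free rotor, closer to the rotor the softer the vibration is, while zero-point energy and enthalpy stay harmonic. That treatment brings a 34.9 kcal/mol barrier in free energy (low modes after Grimme, 1 atm) above the separated molecules at ωB97M-V/def2-TZVP//B3LYP-D3(BJ)/def2-SVP in the gas phase. Changing the standard state, I arrive at a 33.1 kcal/mol barrier in free energy (low modes after Grimme, 1 M) above the separated molecules at ωB97M-V/def2-TZVP//B3LYP-D3(BJ)/def2-SVP in the gas phase.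

Finally I keep the geometries and swap the level: on the geometries optimised at B3LYP-D3(BJ)/def2-SVP, the saddle point's and those of the minima on both sides, the barrier in electronic energy above the separated molecules in the gas phase comes to 11.6 kcal/mol at B3LYP-D3(BJ)/def2-SVP, 9.6 kcal/mol at PBE0-D3(BJ)/def2-SVP, 15.4 kcal/mol at ωB97X-D/def2-SVP and 18.5 kcal/mol at ωB97M-V/def2-TZVP. Against the geometry's own level, going from B3LYP-D3(BJ)/def2-SVP to PBE0-D3(BJ)/def2-SVP//B3LYP-D3(BJ)/def2-SVP, in electronic energy in the gas phase, lowers the barrier, counted from the separated molecules, by 1.9 kcal/mol. For the other functional in the same basis, going from B3LYP-D3(BJ)/def2-SVP to ωB97X-D/def2-SVP//B3LYP-D3(BJ)/def2-SVP, in electronic energy in the gas phase, raises the barrier, counted from the separated molecules, by 3.8 kcal/mol.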